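On seeing the two structures, the forecaster pictured a single ring closure in which a four-carbon diene unit meets one carbon-carbon double bond. The reaction as drawn is `F/[CH:4]=[CH:2]/[CH:7]=[CH2:8].CO/[CH:9]=[CH:3]/C=O>>CO[C@H:9]1[CH2:8][CH:7]=[CH:2][C@H:4](F)[C@@H:3]1C=O`. Reading the labels off the drawing, C4 bears the fluorine, C8 is the unsubstituted methylene end, C9 bears the methoxy group and C3 bears the aldehyde group. The bonds C8-C9 and C4-C3 are the two new bonds. The product is a six-membered carbocycle with a double bond between C7 and C2. For naming, partner A is `[CH2:8]=[CH:7]/[CH:2]=[CH:4]/F`, which bears C2, C4, C7 and C8, and partner B is `CO/[CH:9]=[CH:3]/C=O`, which bears C3 and C9.

The forecaster reasoned that the lone pairs of fluorine on C4 push electron density along the chain toward C8. It expected C8 to be the nucleophilic end of the diene. The forecaster argued that the aldehyde group leaves C9 poor in electrons, while the methoxy group was thought to push density back toward C3. The contact between C8 and C9 should therefore be the tighter of the two at the saddle point, and the contact between C4 and C3 was expected to stay more open. The forecaster judged that the methoxy group would mute the polarisation, so that the difference between the two distances should stay moderate. The forecaster assumed that the same opposition of groups would weaken the orbital match with a diene that it thought only mildly activated, and it expected the barrier to be raised on that account. As to the place of the saddle point along the path, the forecaster pictured both new bonds still stretched but already engaged, and it concluded that the transition state would be central.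

Turning now to the calculation, the geometry comes first. The reacting atoms form a ring of six atoms at the saddle point, in the endo arrangement, with the aldehyde carbonyl group s-cis to the reacting double bond beside it. The optimised structure has C8-C9 at 1.98 Å at the transition state. For this contact, the forecast of 2.15 Å for C8-C9 is 0.17 Å longer than the calculated value. The other contact joins the fluorine-bearing carbon to the aldehyde-bearing carbon, and the same structure shows C4-C3 at 2.45 Å. The forecast of 2.38 Å for C4-C3 is 0.07 Å shorter than the calculated value and counts as a hit. Both distances can be set against their final values: the relaxed ring has C8-C9 at 1.54 Å at the product end of the path and C4-C3 at 1.54 Å.

The energy question needs a convention before any value is quoted: the level is ωB97M-V/def2-TZVP//B3LYP-D3(BJ)/def2-SVP in the gas phase and the energies are given in electronic energy, unless something else is named; a barrier is counted from the separated molecules. The decomposition of the climb at the geometry level is instructive about where the cost arises. Bending the two molecules into their saddle-point shapes requires an electronic distortion energy of partner A of 23.1 kcal/mol at B3LYP-D3(BJ)/def2-SVP in the gas phase and an electronic distortion energy of partner B of 16.7 kcal/mol at B3LYP-D3(BJ)/def2-SVP in the gas phase. Against that cost stands an electronic interaction energy of -22.3 kcal/mol between the two distorted partners at the transition state at B3LYP-D3(BJ)/def2-SVP in the gas phase. The height of the saddle point depends on the functional applied to the fixed geometries, and two of the alternatives give a sense of the spread. One is a barrier in electronic energy above the separated molecules at B3LYP-D3(BJ)/def2-SVP in the gas phase that comes to 17.4 kcal/mol. Another is a barrier in electronic energy above the separated molecules at ωB97X-D/def2-TZVP//B3LYP-D3(BJ)/def2-SVP in the gas phase that comes to 25.4 kcal/mol. The reference treatment yields a barrier in electronic energy above the separated molecules at ωB97M-V/def2-TZVP//B3LYP-D3(BJ)/def2-SVP in the gas phase that comes to 23.9 kcal/mol. On the height of the climb, the blind forecast of 17.5 kcal/mol for the barrier in electronic energy above the separated molecules at ωB97M-V/def2-TZVP//B3LYP-D3(BJ)/def2-SVP in the gas phase lies 6.4 kcal/mol under the calculated value.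

What remains is how far the bonding has come at the saddle point, and this calls for a statement of definitions: the bond orders are of Wiberg's kind, in the IAO basis and the charges are IAO charges, at B3LYP-D3(BJ)/def2-SVP. By that count, C8-C9 stands at 52% of its change in bond order at the transition state, and C4-C3 stands at 26% of its change in bond order. Over the pair, the two forming bonds have made 39% of their change in bond order on average. The electron flow between the two molecules can be stated alongside: partner A has given up 0.11 e of charge at the transition state. Concerning the position of the saddle point on the path, the blind forecast that the transition state would be central does not hold: the saddle point is early.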